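How high is the barrier in this step, and in what order do the bonds go: `COC(=O)O[C:2]1=[CH:5][C@@H:9](C)[N:7]=[N:1][CH2:8]1>>COC(=O)O[C:2](/[CH:5]=[CH:9]\C)=[CH2:8].[N:7]#[N:1]`?

Let us begin with what the drawing tells us. The reactant is a six-membered ring. C2 carries the methyl carbonate group through an oxygen atom, and it is joined by a double bond to C5, which bears one hydrogen. Next to C5 stands C9, with one hydrogen and a methyl group, and C9 is bonded to N7. N7 is double-bonded to N1. N1 is bonded to C8, a bare methylene, and C8 closes the ring back to C2.

Now read across the arrow. C9-N7 breaks and C8-N1 breaks, and the two nitrogen atoms leave as a molecule of their own. N1-N7 becomes a triple bond. C9-C5 rises to a double bond, C2-C8 rises to a double bond, and C5-C2 drops to a single bond. The open chain runs C8, C2, C5, C9, with the methyl group still on C9 and the carbonate oxygen still on C2.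

As drawn, from left to right, this step is a retro-Diels-Alder loss of dinitrogen from a 3,6-dihydropyridazine to a diene.

Here is what a forecaster would say from the drawing alone, with no calculation in hand. The forecaster reasoned that six electrons move in a cycle, so that the bonds should change in one stage over a single transition state. The two breaking bonds were not expected to behave alike. The forecaster reasoned that C9 is a secondary carbon and C8 a bare methylene, so that partial radical or cationic character should sit better on C9. The forecaster argued that charge could also be delocalised through the oxygen on C2. It thought that C9-N7 should therefore stretch ahead of C8-N1 within that same stage. The forecaster expected the loss of dinitrogen to be strongly downhill, since the nitrogen triple bond and the new carbon-carbon double bonds should outweigh the two lost single bonds. The forecaster concluded that so much driving force should make the transition state early. The forecaster judged that the barrier should lie below that of a ring splitting with carbon atoms only.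

Now let us follow the atoms along the path. Barriers are counted from the minimum at the reactant end of the path; unless something else is named they are given in electronic energy, in the gas phase, at B3LYP-D3(BJ)/def2-SVP. For the bonds we will watch, bond orders are Wiberg bond orders in the IAO basis and charges are IAO charges.

Keep your eye on the pair that ties the nitrogen atoms to the carbon atoms, C9-N7 and C8-N1. 2% into the stretch of the path in which the bonds change, the electronic energy at B3LYP-D3(BJ)/def2-SVP in the gas phase stands at 3.7 kcal/mol above the minimum at the reactant end of the path; C9-N7 is 1.55 Å long (bond order 0.90), C8-N1 is 1.56 Å long (0.90).

Where does the top of the climb come? The transition state lies at 33% of the stretch of the path in which the bonds change. And what do the same two bonds look like at that top? 33% into the stretch of the path in which the bonds change, the electronic energy at B3LYP-D3(BJ)/def2-SVP in the gas phase stands at 12.8 kcal/mol above the minimum at the reactant end of the path; C9-N7 is 1.83 Å long (bond order 0.57), C8-N1 is 1.88 Å long (0.56).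

Now the height of that saddle point. The climb comes out as a 12.8 kcal/mol barrier in electronic energy above the minimum at the reactant end of the path at B3LYP-D3(BJ)/def2-SVP in the gas phase. Beside it stands a 16.2 kcal/mol barrier in electronic energy above the minimum at the reactant end of the path at ωB97M-V/def2-TZVP//B3LYP-D3(BJ)/def2-SVP in the gas phase.

The blind forecast of 28.0 kcal/mol for the barrier in electronic energy above the minimum at the reactant end of the path at B3LYP-D3(BJ)/def2-SVP in the gas phase was 15.2 kcal/mol too high.

On the place of the saddle point along the path, the blind forecast that the transition state would be early does not hold: judged by how far the bond changes have come, the transition state is central.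

Next comes the question of timing: do the two breaking bonds change one after the other, or side by side? C9-N7 reaches half of its change at 39% of the stretch of the path in which the bonds change, and C8-N1 reaches half of its change at 38% of that stretch. At the transition state, C8-N1 and C9-N7 are about equally far along.

The blind forecast that C9-N7 would change before C8-N1 along the path does not hold: along the path C8-N1 and C9-N7 change together.

The shape of the whole passage is the remaining point. The forecast that the path would run in one stage holds: along the path the bonds change in one stage.

Past the top, look once more at the same pair of bonds and compare them with what you saw at the saddle point. 52% into the stretch of the path in which the bonds change, the electronic energy at B3LYP-D3(BJ)/def2-SVP in the gas phase stands at 6.7 kcal/mol above the minimum at the reactant end of the path; C9-N7 is 2.04 Å long (bond order 0.30), C8-N1 is 2.07 Å long (0.30).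

At 52% of that stretch the path is not yet at its end: the energy there lies 38.1 kcal/mol above the minimum at the product end of the path. The whole step has a -31.4 kcal/mol reaction energy in electronic energy between the minima at the two ends of the path at B3LYP-D3(BJ)/def2-SVP in the gas phase.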